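Start with what the drawing settles, and ask what it leaves open. In the nitrone `C/[N+:3]([O-:9])=[CH:1]/c1ccc(F)cc1`, C1 carries a hydrogen and the fluorophenyl group and is double-bonded to N3; N3 carries a methyl group and O9, which holds the negative formal charge. In the alkyne `C[C:8]#[C:6]Br`, C8 carries a methyl group and C6 carries the bromine. The nitrone offers two ends and the alkyne offers two carbons, so exactly two pairings exist.

One pairing is the bromo-bearing carbon at oxygen path: `C/[N+:3]([O-:9])=[CH:1]/c1ccc(F)cc1.C[C:8]#[C:6]Br>>C[N:3]1[O:9][C:6](Br)=[C:8](C)[C@H:1]1c1ccc(F)cc1`. There C1-C8 forms and O9-C6 forms. The other is the bromo-bearing carbon at carbon path: `C/[N+:3]([O-:9])=[CH:1]/c1ccc(F)cc1.C[C:8]#[C:6]Br>>C[N:3]1[O:9][C:8](C)=[C:6](Br)[C@H:1]1c1ccc(F)cc1`. There C1-C6 forms and O9-C8 forms. Each product is a five-membered ring holding N3, O9, C1, C6 and C8.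

What could a forecaster say with nothing but these structures? The forecaster reasoned that the bromine would donate lone-pair density into the triple bond. The forecaster mistakenly took that donation to push the empty orbital of the alkyne toward C8; on its own, such donation pushes the filled orbital toward C8 and the empty one toward C6. The filled orbital of the nitrone should be largest on O9, and on the forecaster's picture of the alkyne the best match should join O9 to C8 and C1 to C6. The forecaster argued that bromine on the carbon bound to oxygen would put two lone-pair donors in competition on one carbon. A methyl group on the carbon bound to oxygen should add to the preference. The bromine drawing near the carbon with the fluorophenyl group should push a little the other way, but the forecaster judged that this penalty would be the smaller term. The forecaster expected that the bromo-bearing carbon at carbon path would have the lower barrier, and it guessed how wide the gap would be.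

For the energies, here the level is ωB97M-V/def2-TZVP//B3LYP-D3(BJ)/def2-SVP in the gas phase, energies are told in electronic energy and a barrier is measured from the separated molecules, save where something else is named. As for the order of the two paths, the blind forecast that the bromo-bearing carbon at carbon path would have the lower barrier holds: the barrier in electronic energy above the separated molecules at ωB97M-V/def2-TZVP//B3LYP-D3(BJ)/def2-SVP in the gas phase on the bromo-bearing carbon at oxygen path, 16.2 kcal/mol, is higher than that on the bromo-bearing carbon at carbon path, 14.1 kcal/mol. The blind forecast of 2.0 kcal/mol for the gap by which the bromo-bearing carbon at carbon path would lie below the other, both barriers taken in electronic energy above the separated molecules at ωB97M-V/def2-TZVP//B3LYP-D3(BJ)/def2-SVP in the gas phase, came out 0.1 kcal/mol too small, which counts as a hit.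

What does the calculation say directly, once the forecast is set aside? Put as a gap between the two saddle points, the barrier in electronic energy above the separated molecules at ωB97M-V/def2-TZVP//B3LYP-D3(BJ)/def2-SVP in the gas phase of the bromo-bearing carbon at oxygen path lies 2.1 kcal/mol above that of the bromo-bearing carbon at carbon path. On that gap, the bromo-bearing carbon at carbon path is favoured over the bromo-bearing carbon at oxygen path, of the paths computed.

Does anything visible in the bonds go with this gap? That question needs a definition first: bond orders are Wiberg bond orders in the IAO basis and charges are IAO charges, at B3LYP-D3(BJ)/def2-SVP. Where on the path do the saddle points stand? The transition state is early in both paths. And how do the two paths compare in bond progress? The two paths are about the same in the mean share of their change in bond order that the two forming bonds have made, the charge on C1 and the synchronicity, all at the transition state. Do the two new bonds keep pace on the bromo-bearing carbon at oxygen path? O9-C6 and C1-C8 are about equally far along at the transition state of the bromo-bearing carbon at oxygen path.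

What differs between the saddle points, then? The charges on the reacting atoms are the place to look. One saddle point carries -0.43 e on O9 at the transition state of the bromo-bearing carbon at carbon path, with -0.25 e on C6 and 0.03 e on C8. The other saddle point carries -0.41 e on O9 at the transition state of the bromo-bearing carbon at oxygen path, with -0.14 e on C6 and -0.10 e on C8.

And the two five-membered rings at the end of the paths? The reaction energy in electronic energy between the separate, relaxed molecules of the two sides at ωB97M-V/def2-TZVP//B3LYP-D3(BJ)/def2-SVP in the gas phase on the bromo-bearing carbon at carbon path, -52.5 kcal/mol, is lower than that on the bromo-bearing carbon at oxygen path, -49.7 kcal/mol.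

Last, what do the same two saddle points give at the level used for the geometries? The barrier in electronic energy above the separated molecules at B3LYP-D3(BJ)/def2-SVP in the gas phase on the bromo-bearing carbon at oxygen path, 12.1 kcal/mol, is higher than that on the bromo-bearing carbon at carbon path, 9.6 kcal/mol.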